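I read the drawing before anything else. Here is the 3,5-difluorophenyl member: `O=C[C:9]([CH:6]=[CH2:3])=[CH2:8].Fc1cc(F)cc(C[CH:2]=[O:7])c1>>O=C[C:9]1=[CH:6][CH2:3][O:7][C@@H:2](Cc2cc(F)cc(F)c2)[CH2:8]1`. The diene `[CH2:3]=[CH:6][C:9](=[CH2:8])C=O` is the same in all seven members. Its formyl group sits on C9. C9 is double-bonded to C8 and single-bonded to C6, and C6 is double-bonded to C3. C3 and C8 are the two methylene ends. The aldehyde here is `[O:7]=[CH:2]Cc1cc(F)cc(F)c1`. Its C2 is double-bonded to O7 and carries a methylene, and that methylene carries the group that varies.

Now the bonds. Two bonds form: C8-C2 and C3-O7. C2-O7 drops to a single bond. C8-C9 drops to a single bond as well, and so does C6-C3. C9-C6 rises to a double bond. The product is `O=CC1=CCO[C@@H](Cc2cc(F)cc(F)c2)C1`. At the transition state the reacting atoms form a ring of six atoms in every member.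

What differs? Only the group on that methylene, and the methylene separates it from C2. I go through the aldehydes. The 3-pyridyl member has `O=CCc1cccnc1`, the 4-pyridyl member has `O=CCc1ccncc1`, and the fluoro member has `O=CCF`. The 3-furyl member has `O=CCc1ccoc1`, the 4-bromophenyl member has `O=CCc1ccc(Br)cc1`, and the 2-furyl member has `O=CCc1ccco1`. I sort them. Two carry halogen-bearing phenyl rings. Two carry pyridyl rings, with the ring nitrogen in different places. Two carry furyl rings, which are five-membered. One carries a single fluorine and no ring at all.

What could be read from this alone? The forecaster reasoned that the formyl group would make the diene electron-poor. It reasoned that the aldehyde would then act as the electron-supplying partner. The forecaster expected that groups pulling density out of the aldehyde would raise the barrier. It expected that groups leaving the carbonyl comparatively rich would lower it. The forecaster argued that a large aromatic ring would add dispersion stabilization that a single fluorine could not provide. It expected that the fluoro member would have the highest barrier, and that the 3,5-difluorophenyl member would come next below it. The forecaster judged that the 4-pyridyl member would stand below those two, and that the 3-pyridyl member would stand below that. It thought that the 4-bromophenyl member would sit in the middle. The forecaster reasoned that the furyl rings would be the most electron-rich arenes, and that they would give the lowest barriers. It guessed that the 3-furyl member would lie at the very bottom, below the 2-furyl member.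

Energies now, and I fix the convention: unless something else is named, an energy here is an electronic energy at ωB97M-V/def2-TZVP on geometries from B3LYP-D3(BJ)/def2-SVP in the gas phase and a barrier is counted from the separated molecules. Each member's transition state is the exo one; the endo paths are not compared here.

The blind forecast that the barriers would rise in the order the 3-furyl member, the 2-furyl member, the 4-bromophenyl member, the 3-pyridyl member, the 4-pyridyl member, the 3,5-difluorophenyl member and the fluoro member stays open: the calculation does not settle it: in rising order of the barrier in electronic energy above the separated molecules at ωB97M-V/def2-TZVP//B3LYP-D3(BJ)/def2-SVP in the gas phase: the 4-bromophenyl member, 23.0 kcal/mol, and the 3,5-difluorophenyl member, 23.1 kcal/mol, and the 4-pyridyl member, 23.1 kcal/mol, and the 3-pyridyl member, 23.2 kcal/mol, and the 2-furyl member, 23.5 kcal/mol, and the fluoro member, 23.5 kcal/mol, and the 3-furyl member, 24.0 kcal/mol, about the same.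

I note a range of 1.0 kcal/mol between the lowest and the highest value of the barrier in electronic energy above the separated molecules at ωB97M-V/def2-TZVP//B3LYP-D3(BJ)/def2-SVP in the gas phase in the series. I also write down a range of 1.5 kcal/mol between the lowest and the highest value of the barrier in electronic energy above the separated molecules at B3LYP-D3(BJ)/def2-SVP in the gas phase in the series.

Now the reaction energies. I take the furyl pair. The calculation has a reaction energy of -32.0 kcal/mol in electronic energy between the separate, relaxed molecules of the two sides at ωB97M-V/def2-TZVP//B3LYP-D3(BJ)/def2-SVP in the gas phase for the 3-furyl member. Beside it stands a reaction energy of -33.7 kcal/mol in electronic energy between the separate, relaxed molecules of the two sides at ωB97M-V/def2-TZVP//B3LYP-D3(BJ)/def2-SVP in the gas phase for the 2-furyl member. Then the pyridyl pair. I read a reaction energy of -32.9 kcal/mol in electronic energy between the separate, relaxed molecules of the two sides at ωB97M-V/def2-TZVP//B3LYP-D3(BJ)/def2-SVP in the gas phase for the 3-pyridyl member. Next comes a reaction energy of -33.3 kcal/mol in electronic energy between the separate, relaxed molecules of the two sides at ωB97M-V/def2-TZVP//B3LYP-D3(BJ)/def2-SVP in the gas phase for the 4-pyridyl member. Then the phenyl pair. Here I have a reaction energy of -33.1 kcal/mol in electronic energy between the separate, relaxed molecules of the two sides at ωB97M-V/def2-TZVP//B3LYP-D3(BJ)/def2-SVP in the gas phase for the 4-bromophenyl member. With it goes a reaction energy of -33.3 kcal/mol in electronic energy between the separate, relaxed molecules of the two sides at ωB97M-V/def2-TZVP//B3LYP-D3(BJ)/def2-SVP in the gas phase for the 3,5-difluorophenyl member. And I close this list with a reaction energy of -33.7 kcal/mol in electronic energy between the separate, relaxed molecules of the two sides at ωB97M-V/def2-TZVP//B3LYP-D3(BJ)/def2-SVP in the gas phase for the fluoro member.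

What about the transition states themselves? How long are the two forming distances? I note 2.08 Å for C8-C2 and 2.05 Å for C3-O7 at the transition state of the 2-furyl member. Then comes 2.06 Å for C8-C2 and 2.06 Å for C3-O7 at the transition state of the 4-bromophenyl member. Then comes 2.07 Å for C8-C2 and 2.07 Å for C3-O7 at the transition state of the fluoro member.

How far have the bonds come? One convention goes down here: the bond orders are of Wiberg's kind, in the IAO basis, at B3LYP-D3(BJ)/def2-SVP. On average the two forming bonds stand at 40% of their change in bond order at the transition state of the 2-furyl member. On average the two forming bonds stand at 39% of their change in bond order at the transition state of the fluoro member. How evenly do the two change? I write down a synchronicity of 0.89 at the transition state of the 2-furyl member, a synchronicity of 0.87 at the transition state of the fluoro member and a synchronicity of 0.86 at the transition state of the 3-pyridyl member.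

Where does each transition state sit on the path? The transition state of the 2-furyl member is early, and the transition state of the fluoro member is early. I check two of the ring members as well: the transition state of the 3-furyl member is central, and the transition state of the 3,5-difluorophenyl member is central.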